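Let us write the step on the board: `CO[C:5](=O)[C@:4]1(C)[CH:1]=[CH:6][C:3](CC#N)=[CH:2]1>>CO[C:5](=O)[C@H:1]1[C:4](C)=[CH:2][C:3](CC#N)=[CH:6]1`. On the left, C4 is a ring carbon that carries a methyl group and the ester group, whose carbonyl carbon is C5. C4 has two ring neighbours, C1 and C2, and each of them bears one hydrogen. C1 is double-bonded to C6, C2 is double-bonded to C3, and C3 carries the cyanomethyl group. On the right, the ester group stands on C1 beside a hydrogen, and the methyl group stays on C4. Reading across, C5-C4 breaks and C5-C1 forms. C4-C2 rises to a double bond, C6-C3 rises to a double bond, C1-C6 drops to a single bond and C3-C2 drops to a single bond.

The step drawn here, read from left to right, is a [1,5]-sigmatropic shift of an acyl group around a cyclopentadiene ring.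

How high should the barrier be, from the structures alone? The forecaster reasoned that the ester carbon would bring a carbonyl pi system to the saddle point. That system could overlap with the ring pi system at a bridged transition state. Such delocalisation should ease the loosening of C5-C4 before C5-C1 is made. The forecaster expected a barrier well below that of a methyl shift.

And where should the step land? The forecaster reasoned that a methyl group on a double-bond carbon would give a more substituted and more stable diene. It reasoned further that the geminal pair on C4 would be relieved once C1 carried a hydrogen and the ester group. The forecaster expected both effects to favour the product, with the step running downhill.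

Now we need numbers. Energies are given in electronic energy at ωB97M-V/def2-TZVP//B3LYP-D3(BJ)/def2-SVP in the gas phase and a barrier is counted from the reactant at its lowest located minimum, unless something else is named. For the height of the climb we arrive at a barrier of 30.3 kcal/mol in electronic energy above the reactant at its lowest located minimum at ωB97M-V/def2-TZVP//B3LYP-D3(BJ)/def2-SVP in the gas phase. The blind forecast of 25.0 kcal/mol for the barrier in electronic energy above the reactant at its lowest located minimum at ωB97M-V/def2-TZVP//B3LYP-D3(BJ)/def2-SVP in the gas phase came out 5.3 kcal/mol too low.

Where does the count begin? The minimum at the reactant end of the path is a starting point of its own, and from it we read a barrier of 30.0 kcal/mol in electronic energy above the minimum at the reactant end of the path at ωB97M-V/def2-TZVP//B3LYP-D3(BJ)/def2-SVP in the gas phase.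

Next we keep the structures and vary the method. With the saddle point and the minima on both sides kept as optimised at B3LYP-D3(BJ)/def2-SVP, the barrier in electronic energy above the reactant at its lowest located minimum in the gas phase comes to 27.7 kcal/mol at B3LYP-D3(BJ)/def2-SVP, 26.0 kcal/mol at PBE0-D3(BJ)/def2-SVP, 26.7 kcal/mol at PBE0-D3(BJ)/def2-TZVP and 30.3 kcal/mol at ωB97M-V/def2-TZVP. Two shifts against the geometry's own method come next. Set against B3LYP-D3(BJ)/def2-SVP, PBE0-D3(BJ)/def2-SVP//B3LYP-D3(BJ)/def2-SVP lowers the barrier, counted from the reactant at its lowest located minimum, by 1.7 kcal/mol; both barriers are in electronic energy in the gas phase. Set against B3LYP-D3(BJ)/def2-SVP, PBE0-D3(BJ)/def2-TZVP//B3LYP-D3(BJ)/def2-SVP moves the barrier, counted from the reactant at its lowest located minimum, by 1.0 kcal/mol: the two values count as about the same; both barriers are in electronic energy in the gas phase.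

Last we swap the medium, taking one solvent under two continuum models. At B3LYP-D3(BJ)/def2-SVP, in electronic energy, a conductor-like polarizable continuum model of acetonitrile in place of the gas phase moves the barrier, counted from the reactant at its lowest located minimum, by 0.1 kcal/mol: the two values count as about the same. At B3LYP-D3(BJ)/def2-SVP, in electronic energy, the SMD (solvation model based on density) continuum model of acetonitrile in place of the gas phase moves the barrier, counted from the reactant at its lowest located minimum, by 0.1 kcal/mol: the two values count as about the same. Then comes the second solvent, again under two models. At B3LYP-D3(BJ)/def2-SVP, in electronic energy, a conductor-like polarizable continuum model of toluene in place of the gas phase moves the barrier, counted from the reactant at its lowest located minimum, by 0.1 kcal/mol: the two values count as about the same. At B3LYP-D3(BJ)/def2-SVP, in electronic energy, the SMD (solvation model based on density) continuum model of toluene in place of the gas phase moves the barrier, counted from the reactant at its lowest located minimum, by 0.1 kcal/mol: the two values count as about the same.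

Now we follow the step to its end. The step ends with a reaction energy of -3.9 kcal/mol in electronic energy between the reactant and the product, each at its lowest located minimum at ωB97M-V/def2-TZVP//B3LYP-D3(BJ)/def2-SVP in the gas phase. The blind forecast of -4.0 kcal/mol for the reaction energy in electronic energy between the reactant and the product, each at its lowest located minimum at ωB97M-V/def2-TZVP//B3LYP-D3(BJ)/def2-SVP in the gas phase came out 0.1 kcal/mol too low, which counts as a hit. The path ends with a reaction energy of -3.1 kcal/mol in electronic energy between the minima at the two ends of the path at ωB97M-V/def2-TZVP//B3LYP-D3(BJ)/def2-SVP in the gas phase. The same path carries a reaction energy of -4.2 kcal/mol in electronic energy between the minima at the two ends of the path at B3LYP-D3(BJ)/def2-SVP in the gas phase.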